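Which bonds have to be made and which have to lose a double bond, named by atom label? The reaction is `O[C:6](O)=[O:5].C[C:3](C)=[CH2:2]>>C[C:3]1(C)[C:6](O)(O)[O:5][CH2:2]1`. In this step a carbon-carbon bond forms, a carbon-oxygen bond forms, a carbon-carbon double bond becomes a single bond and a carbon-oxygen double bond becomes a single bond; the steps of its class, steps that start from two molecules, taken from a public data set and computed anew, all share this pattern of bonds between the same elements. The class takes in which changing bonds share an atom and leaves out all else in a structure; in size the members go up to 10 non-hydrogen atoms.

To be made are C3-C6, between two carbons, and C2-O5, between carbon and oxygen. C3-C2 drops to a single bond, and C6-O5 drops to a single bond. One partner is carbonic acid, with four non-hydrogen atoms: C6 stands in the centre, double-bonded to O5 and carrying two hydroxyl groups. The other partner is isobutene, with four carbons. Its double bond joins C3, which carries two methyl groups, to C2, a methylene end with two hydrogens. Each new bond joins one end of the double bond of the acid to one end of the double bond of isobutene: C6 pairs with the methyl-bearing C3, and O5 pairs with the methylene end C2. Each of the four atoms C2, C3, O5 and C6 stands in two of the changing bonds. The two molecules become one, a ring of four atoms closed by the new bonds: C6 now bears two hydroxyl groups as well as O5 and C3, C3 bears two methyl groups, and O5 is a ring oxygen between two carbons.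

The two barriers are taken from the separated molecules; one level serves throughout, B3LYP-D3(BJ)/def2-SVP, for geometries and harmonic frequencies too; free energies are for ideal gases at 1 atm each, 298.15 K; in this class two molecules meet at the saddle point. Zero-point energy, thermal enthalpy and entropy all change on the way up; the first two changes, and minus the temperature times the third, make the electronic barrier a free energy of activation. A correction of +11.7 kcal/mol leads from this step's barrier of 63.4 kcal/mol in electronic energy to 75.1 kcal/mol in free energy. Taken alone the entropy term amounts to +12.4 kcal/mol; joining two freely moving molecules into one unit at the saddle point trades translation and rotation for vibration. The class is counted over 181 steps: their median correction is +13.7 kcal/mol, and four in five of them fall between +12.1 kcal/mol and +15.3 kcal/mol; the step told here lies under that range. To estimate a further step of this class, add 13.7 kcal/mol to its electronic barrier and expect to be within 1.6 kcal/mol, as for at least four in five counted steps. Applied here the rule yields 77.1 kcal/mol, the calculation 75.1 kcal/mol; that leaves 2.0 kcal/mol, which is outside the margin.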